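Start with what the drawing gives you: `CC(C)(c1ccc(Cl)cc1)[C:8]#[CH:3].Cl[B:7](Cl)[Cl:2]>>CC(C)(c1ccc(Cl)cc1)/[C:8](=[CH:3]/[Cl:2])[B:7](Cl)Cl`. What sits on the reacting atoms? C8 bears a quaternary carbon with two methyl groups and a chlorophenyl ring. C3 bears only a hydrogen. B7 bears three chlorines, and Cl2 is one of them. The step drawn here, read from left to right, is a haloboration of an alkyne, boron and the halogen adding to one side over four centres. Partner A is `[CH:3]#[C:8]C(C)(C)c1ccc(Cl)cc1`, which bears C3 and C8, and partner B is `Cl[B:7](Cl)[Cl:2]`, which bears Cl2 and B7.

Which bonds must change? C8-B7 and C3-Cl2 form, B7-Cl2 breaks, and C8-C3 is triple as drawn on the left and double as drawn on the right. A word on terms before you go on: by bond order is meant the Wiberg bond order in the IAO basis, by charge the IAO charge, at B3LYP-D3(BJ)/def2-SVP. Now the open questions. Does an intermediate lie between the two ends? Which new bond runs ahead? Does charge pass from one partner to the other, and in which direction?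

Take the intermediate. The path runs in one stage. Next, look at the saddle point, where the optimised structure has C8-B7 at 1.71 Å and C3-Cl2 at 2.45 Å and B7-Cl2 at 1.92 Å at the transition state. Where do the new bonds end up? The path finishes with C8-B7 measuring 1.56 Å at the product end of the path and C3-Cl2 measuring 1.75 Å.

How far has each bond come at the saddle point? C8-B7 has covered 67% of the way to its product bond order at the transition state, while C3-Cl2 has covered 22% of the way to its product bond order. B7-Cl2 has covered 33% of the way to its product bond order. As for the sequence, along the path C3-Cl2 lags behind C8-B7, and along the path C3-Cl2 and B7-Cl2 change together. The three forming and breaking bonds have made 41% of their change in bond order on average at the transition state, and the transition state is central.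

Which partner gives electrons? Partner A has given up 0.33 e of charge at the transition state, and partner B has taken up 0.33 e of charge at the transition state. Which pairing of frontier orbitals has the narrower gap? The gap from the HOMO of partner A to the LUMO of partner B at B3LYP-D3(BJ)/def2-SVP, 5.1 eV, is smaller than the gap from the HOMO of partner B to the LUMO of partner A at B3LYP-D3(BJ)/def2-SVP, 8.0 eV.

Now for the energies. Here the level is ωB97M-V/def2-TZVP//B3LYP-D3(BJ)/def2-SVP in the gas phase, energies are told in electronic energy and a barrier is measured from the complex of the two partners, save where something else is named. How high is the climb? The calculation gives a 23.8 kcal/mol barrier at ωB97M-V/def2-TZVP//B3LYP-D3(BJ)/def2-SVP in the gas phase, in electronic energy, above the complex of the two partners. And where does the step end? It closes with a -9.7 kcal/mol reaction energy at ωB97M-V/def2-TZVP//B3LYP-D3(BJ)/def2-SVP in the gas phase, in electronic energy, between the minima at the two ends of the path.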